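`C[CH:5]=[C:1]=O.C[CH:9]=[C:3]=O`

A methyl group and a hydrogen sit on C5 of `C[CH:5]=[C:1]=O`, and a methyl group and a hydrogen sit on C9 of `C[CH:9]=[C:3]=O`; C5 is doubly bonded to the ketene carbon C1, C9 is doubly bonded to the ketene carbon C3, and each of C1 and C3 carries a doubly bonded oxygen. The step as drawn is `C[CH:5]=[C:1]=O.C[CH:9]=[C:3]=O>>C[C@@H:5]1[C:1](=O)[C@H:9](C)[C:3]1=O`. The step drawn here, read from left to right, is a [2+2] cycloaddition of two ketenes to a cyclobutane-1,3-dione. The two reactants are the same compound, told apart here by their labels alone, and the one molecule on the product side is `C[C@@H:5]1[C:1](=O)[C@H:9](C)[C:3]1=O`. Two carbon-carbon bonds are new on that side: C5-C3 forms and C1-C9 forms, each joining a methyl-bearing carbon of one reactant to a ketene carbon of the other. C5-C1 drops to a single bond, and C9-C3 drops to a single bond. In the product, C5 and C9 are stereocentres, each with its configuration drawn, and C1 and C3 are ketone carbons; the ring alternates between these two kinds of carbon. Everything here is at B3LYP-D3(BJ)/def2-SVP in the gas phase, the geometries and harmonic frequencies too; each reaction energy is the difference between the separate, relaxed molecules of the two sides: what the product side has, less what the reactant side has; throughout this class two molecules become one. The correction of this step is +3.7 kcal/mol: its reaction energy is -30.2 kcal/mol in electronic energy and -26.5 kcal/mol with zero-point energy. Joining two molecules into one turns part of their free motion into vibrations; each vibration holds zero-point energy even at absolute zero, and the product side carries more of that energy. Leaving the class aside and counting all 22,029 computed steps in which two molecules become one, none larger than 28 non-hydrogen atoms, the correction has a median of +4.5 kcal/mol, and four in five lie between +3.4 kcal/mol and +5.6 kcal/mol; so a step of no known class is estimated by its electronic reaction energy plus 4.5 kcal/mol, with 1.1 kcal/mol as the margin. That margin comes from the classes counted, most of them cycloadditions, and holds less often outside them. The 52 steps counted for this class have their median correction at +3.4 kcal/mol, and four in five of the corrections lie between +3.2 kcal/mol and +3.7 kcal/mol; this step lies at the upper end of that range. The reaction energy with zero-point energy of a further step of this class is estimated by its electronic reaction energy plus 3.4 kcal/mol, the margin being 0.3 kcal/mol (how far that range reaches from its median); a margin here is on the correction alone, not on the reaction energy's own accuracy. The coarser rule, worked on this step, gives -25.7 kcal/mol where the calculation has -26.5 kcal/mol: 0.8 kcal/mol apart, inside the coarser rule's margin of 1.1 kcal/mol. By the class's rule the estimate is -30.2 kcal/mol plus 3.4 kcal/mol, or -26.8 kcal/mol: a gap of 0.3 kcal/mol to the computed -26.5 kcal/mol, inside that rule's margin of 0.3 kcal/mol; on this step the class's rule is the closer of the two.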